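In `Cl[C:4]1=[CH:6][CH:8]=[CH:7]C1` a chlorine atom stands on C4, at one end of the two double bonds of the five-membered ring, and C7 at the other end carries a hydrogen; in `CCC[CH:9]=[O:3]` the carbonyl carbon C9 bears a propyl group and a hydrogen. The whole step reads `Cl[C:4]1=[CH:6][CH:8]=[CH:7]C1.CCC[CH:9]=[O:3]>>CCC[C@@H:9]1[C@@H:7]2C[C@@:4](Cl)([CH:6]=[CH:8]2)[O:3]1`. As drawn, from left to right, this step is a hetero-Diels-Alder reaction of a diene with a heterodienophile.

Two bonds form, C7-C9 and C4-O3. C9-O3, C6-C4 and C7-C8 each drop to a single bond, and C8-C6 rises to a double bond. In the product C4 bears both the chlorine and O3. The saddle point is the exo one, with the propyl group as reference, and its reacting atoms form a ring of six atoms.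

The forecaster judged the carbonyl group a poor partner for this diene. It reasoned that the strong carbon-oxygen pi bond and the weak orbital match should push the barrier above that of an alkene partner. It expected that breaking the carbonyl pi bond and building the bicyclic framework would offset much of the gain from the two new bonds. The forecaster thought that the new carbon-oxygen bond and the oxygen and chlorine on C4 would help, so that the step should release energy overall.

Any number for the barrier needs a convention: unless something else is named, an energy here is an electronic energy at ωB97M-V/def2-TZVP on geometries from B3LYP-D3(BJ)/def2-SVP in the gas phase and a barrier is counted from the separated molecules. The calculation gives a barrier of 22.3 kcal/mol in electronic energy above the separated molecules at ωB97M-V/def2-TZVP//B3LYP-D3(BJ)/def2-SVP in the gas phase. The blind forecast of 27.0 kcal/mol for the barrier in electronic energy above the separated molecules at ωB97M-V/def2-TZVP//B3LYP-D3(BJ)/def2-SVP in the gas phase came out 4.7 kcal/mol too high.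

The same saddle point also stands at a barrier of 26.2 kcal/mol in electronic energy above the complex of the two partners at ωB97M-V/def2-TZVP//B3LYP-D3(BJ)/def2-SVP in the gas phase.

The distance between the two zeros can also be asked of the level on which the geometries were optimised. Counted from the complex of the two partners the barrier in electronic energy at B3LYP-D3(BJ)/def2-SVP in the gas phase is 5.7 kcal/mol higher than counted from the separated molecules. Keep basis-set superposition in mind: with a double-zeta basis, partners that sit close use each other's basis functions, so the complex and the saddle point both come out a few kcal/mol too low relative to the separated molecules.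

The method is the next thing to vary. One set of structures, the saddle point and the minima on both sides as optimised at B3LYP-D3(BJ)/def2-SVP, gives a barrier in electronic energy above the separated molecules in the gas phase of 18.7 kcal/mol at B3LYP-D3(BJ)/def2-SVP, 23.6 kcal/mol at M06-2X/def2-TZVP, 16.0 kcal/mol at PBE0-D3(BJ)/def2-SVP and 22.3 kcal/mol at ωB97M-V/def2-TZVP. Two of these values can be read as shifts. In electronic energy in the gas phase, the change from B3LYP-D3(BJ)/def2-SVP to M06-2X/def2-TZVP//B3LYP-D3(BJ)/def2-SVP raises the barrier, counted from the separated molecules, by 4.9 kcal/mol. In the opposite direction, in electronic energy in the gas phase, the change from B3LYP-D3(BJ)/def2-SVP to PBE0-D3(BJ)/def2-SVP//B3LYP-D3(BJ)/def2-SVP lowers the barrier, counted from the separated molecules, by 2.7 kcal/mol.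

Solvent enters last, through two continuum models for each of two media. For toluene, at B3LYP-D3(BJ)/def2-SVP, in electronic energy, a conductor-like polarizable continuum model of toluene in place of the gas phase moves the barrier, counted from the separated molecules, by 0.5 kcal/mol: the two values count as about the same. With the other model, at B3LYP-D3(BJ)/def2-SVP, in electronic energy, the SMD (solvation model based on density) continuum model of toluene in place of the gas phase raises the barrier, counted from the separated molecules, by 1.5 kcal/mol. For acetonitrile, at B3LYP-D3(BJ)/def2-SVP, in electronic energy, a conductor-like polarizable continuum model of acetonitrile in place of the gas phase moves the barrier, counted from the separated molecules, by 0.8 kcal/mol: the two values count as about the same. With its other model, at B3LYP-D3(BJ)/def2-SVP, in electronic energy, the SMD (solvation model based on density) continuum model of acetonitrile in place of the gas phase raises the barrier, counted from the separated molecules, by 1.5 kcal/mol.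

The step leads to the product. The calculation arrives at a reaction energy of -12.2 kcal/mol in electronic energy between the separate, relaxed molecules of the two sides at ωB97M-V/def2-TZVP//B3LYP-D3(BJ)/def2-SVP in the gas phase. The blind forecast of -16.0 kcal/mol for the reaction energy in electronic energy between the separate, relaxed molecules of the two sides at ωB97M-V/def2-TZVP//B3LYP-D3(BJ)/def2-SVP in the gas phase came out 3.8 kcal/mol too low. The path closes with a reaction energy of -7.3 kcal/mol in electronic energy between the minima at the two ends of the path at ωB97M-V/def2-TZVP//B3LYP-D3(BJ)/def2-SVP in the gas phase. The same minima have a reaction energy of -2.4 kcal/mol in electronic energy between the minima at the two ends of the path at B3LYP-D3(BJ)/def2-SVP in the gas phase.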